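`C=C/[CH:5]=[N+:6](\C)[CH2-:4].C/[CH:3]=[CH:1]/OC(F)(F)F`

Can one group on C1 shift the barrier of this ring closure, and what at the transition state goes with that shift? A sceptic begins with the drawing: `C=C/[CH:5]=[N+:6](\C)[CH2-:4].C/[CH:3]=[CH:1]/OC(F)(F)F>>C=C[C@H:5]1[N:6](C)[CH2:4][C@@H:3](C)[C@@H:1]1OC(F)(F)F`. The dipole `C=C/[CH:5]=[N+:6](\C)[CH2-:4]` has N6 in the middle, with a methyl group on it. C5 carries a vinyl group, and C4 is the methylene end. The alkene `C/[CH:3]=[CH:1]/OC(F)(F)F` has a methyl group on C3 and a trifluoromethoxy group on C1. The second member uses `C/[CH:3]=[CH:1]/CC#N`, with a cyanomethyl group on C1 and the same dipole. Two bonds form, C5-C1 and C4-C3, while C5-N6 and C1-C3 each drop to a single bond. The products, `C=C[C@@H:5]1[C@@H:1](OC(F)(F)F)[C@H:3](C)[CH2:4][N:6]1C` and `C=C[C@H:5]1[C@H:1](CC#N)[C@@H:3](C)[CH2:4][N:6]1C`, each hold a five-membered ring containing N6. The varied group therefore sits directly on an atom that gains a bond: through oxygen in one member, through a methylene carbon in the other.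

What has to be known about this change? Does the barrier differ at all? Does the new bond at C1 differ in progress? Does C1 differ in charge? Does the step end in a different place?

A barrier needs a stated zero and a stated method. What follows is electronic energy at ωB97M-V/def2-TZVP on geometries from B3LYP-D3(BJ)/def2-SVP in the gas phase, with each barrier counted from the separated molecules, wherever nothing else is named. In the calculation, from the trifluoromethoxy member to the cyanomethyl member the barrier in electronic energy above the separated molecules at ωB97M-V/def2-TZVP//B3LYP-D3(BJ)/def2-SVP in the gas phase goes down by 2.2 kcal/mol, from 0.8 kcal/mol to -1.4 kcal/mol.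

A barrier names no place in the structure, so each transition state has to be examined. The reacting atoms form a ring of five atoms in each member, and each transition state is endo, with methyl as the reference group. Progress and charge need defining next: bond orders are Wiberg bond orders in the IAO basis and charges are IAO charges, at B3LYP-D3(BJ)/def2-SVP. Where do the two structures stand on their paths? The transition state is early in both members.

Now take C5-C1, the bond at the changed carbon, and then C4-C3. How far has each come in the two members, and what charges sit on C5, C4 and C3? The calculation finds that the two members are about the same in the share of its change in bond order that C5-C1 has made, the share of its change in bond order that C4-C3 has made, the charge on C5, the charge on C4 and the charge on C3, all at the transition state.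

That leaves the carbon bearing the group. What charge does C1 carry in each member? The charge on C1 at the transition state of the trifluoromethoxy member, -0.03 e, is more positive than that at the transition state of the cyanomethyl member, -0.18 e.

Where does the step end for each member? Computed for the relaxed products, the reaction energy in electronic energy between the separate, relaxed molecules of the two sides at ωB97M-V/def2-TZVP//B3LYP-D3(BJ)/def2-SVP in the gas phase for the trifluoromethoxy member, -70.9 kcal/mol, and that for the cyanomethyl member, -70.8 kcal/mol, are about the same.

One check remains for the sceptic: how far does the difference in barrier hang on the method? From the geometry's own level, the barrier in electronic energy above the separated molecules at B3LYP-D3(BJ)/def2-SVP in the gas phase for the trifluoromethoxy member, -2.5 kcal/mol, is higher than that for the cyanomethyl member, -4.4 kcal/mol.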